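Start at the reactant end of the path, where no bond has begun to change, and look at what you have in front of you: two separate molecules, `C[N:3]=[N+:7]=[N-:4]` and `C[C:6](C)=[CH:8]C=O`. Where do they end up? The whole step, as drawn, is `C[N:3]=[N+:7]=[N-:4].C[C:6](C)=[CH:8]C=O>>C[N:3]1[N:7]=[N:4][C@H:8](C=O)[C:6]1(C)C`. As drawn, from left to right, this step is a 1,3-dipolar cycloaddition of an azide to an alkene.

Take the azide. You can read its three nitrogens off in a row: N3 bears a methyl group and is double-bonded to N7, and N7 is double-bonded to N4. N7, in the middle, carries a formal positive charge, and N4, at the end of the chain, carries a formal negative charge.

What about the other partner? It is an aldehyde, and its carbon-carbon double bond is C6-C8. Look closely at the two ends of that double bond, as they differ. C6 bears two methyl groups and no hydrogen. C8 bears one hydrogen and the formyl group.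

Which atom goes to which? Read that off the product, `C[N:3]1[N:7]=[N:4][C@H:8](C=O)[C:6]1(C)C`. N3, with its methyl group, is now bonded to C6, the carbon with the two methyl groups. N4 is now bonded to C8, the carbon with the formyl group. So N3-C6 forms, and N4-C8 forms. Those are the two new bonds, and no bond breaks as drawn.

What happens to the double bonds you started with? N3-N7 drops to a single bond. C6-C8 drops to a single bond. N7-N4 is drawn double on both sides of the arrow, and the formal charges of the azide are gone from the product.

What do you have at the end, then? One molecule with a ring of five atoms, running N3, N7, N4, C8, C6 and back to N3. Its ring nitrogen N3 keeps the methyl group, its ring carbon C6 keeps both methyl groups, and its ring carbon C8 keeps the hydrogen and the formyl group, with C8 drawn as a stereocentre.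

Now go to the saddle point between those two ends. There the reacting atoms form a ring of five atoms.

Energies are electronic, at B3LYP-D3(BJ)/def2-SVP in the gas phase, counted from the complex of the two partners; how far a bond has come means the share made of its change in Wiberg bond order between the path's two ends. The step has a barrier of 19.5 kcal/mol and a reaction energy of -13.8 kcal/mol. At the saddle point N3-C6 measures 2.05 Å (bond order 0.38) and N4-C8 measures 2.23 Å (bond order 0.32). At the saddle point the two forming bonds have come 36% of their way on the mean; its class, 434 steps computed alike, has a median of 35%, with eight of ten from 26% to 39%: this step lies inside that span. Of these steps the half with a reaction energy of -21.0 kcal/mol or under has its saddle points at a median of 34%, the other half at 37%: in this class the bonds have come less far at the saddle points of the more downhill steps; this step is of the less downhill half. Beside two other classes computed alike, from the most downhill on, each with its median reaction energy and the median of how far the bonds have come at its saddle points: 67 steps of the kind an allylboration of an aldehyde: -36.4 kcal/mol, 38%; this step's own class, 434 steps: -21.0 kcal/mol, 35%; 632 steps of the kind an electrocyclic ring opening of a cyclobutenone to a vinylketene: -1.5 kcal/mol, 59%. Within 9 points of the median of this step's class: there lie eight of ten or more of its steps, and so much a next step of the class has to allow for; less far the more downhill that next step is. On the same geometries the more reliable ωB97M-V/def2-TZVP puts this step's reaction energy about 6 kcal/mol lower than B3LYP-D3(BJ)/def2-SVP does, which would make it about -20 kcal/mol. At ωB97M-V/def2-TZVP the median reaction energy for this step's class would be about -26 kcal/mol in place of -21.0 kcal/mol.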